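Start with what stays put on both sides of the step: the benzimidazole at one end, the thiazole that carries it, and the fused imidazole and pyridine rings at the far end of the amide arm. Here is the whole molecule: `c1ccc2[nH]c(-c3nc[s:4][c:7]3[N:8]3[CH2:5][CH2:3][N:10]([C:2](Cn4cnc5cccnc54)=[O:1])[C@@H:11]([CH3:9])[CH2:6]3)nc2c1`. No bond forms or breaks: this is a piperazine ring moving out of its chair. Walk the ring on the drawing and you pass C11, C6, N8, C5, C3 and N10, then return to C11. The source of the coordinates and energies is a neural network potential named OrbMol v2.

Now read what sits on that ring. N8 and N10 stand opposite each other. N8 holds the thiazole through the bond N8-C7, and C7 is bonded to S4 in that aromatic ring, while the neighbouring ring carbon bears the benzimidazole. N10 holds the amide through N10-C2, with O1 on C2, and from C2 a methylene group leads to a nitrogen of the imidazole ring. C5, C3 and C6 are methylene groups. C11 sits beside N10, and it alone among the ring carbons carries a substituent, the methyl group C9, with its configuration fixed in the drawing.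

The drawing leaves you some questions. Where does C9 point? In the chair, C9 on C11 is axial. Which chair of this ring sits lower? Whether this chair is the lower of the two was not computed.

What shape does the ring take along the way? The ring begins as a chair and finishes as a boat-like form. What does N8 do during the motion? The sum of the three bond angles at N8 goes from about 350° in the chair to 350° at the transition state and to about 355° in the boat-like form. How far does the thiazole lean on its bond to the ring? The tilt about N8-C7, counted from flat, measures about 35° at the saddle. And what about the amide on the other side of the ring? The twist about N10-C2 (zero when flat) measures about 0° at the transition state. The potential imitates ωB97M-V in def2-TZVPD.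

What does the step cost you? Barriers start from the starting minimum, as gas-phase electronic energy. The path climbs to a saddle point 8.9 kcal/mol above the start. The barrier rests on a single initial conformer. Past the saddle, the ring settles into its end form. The end lies 3.3 kcal/mol above the start. From that form, the ring faces a return barrier of 5.6 kcal/mol. The step ends short of the other chair, which was left out.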